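I read the groups on the reacting atoms in `O=Cc1cccc([C:1]#[N+:2][S-:4])c1.C[CH:8]=[CH2:7]>>C[C@@H:8]1[S:4][N:2]=[C:1](c2cccc(C=O)c2)[CH2:7]1`. C1 carries a benzene ring, and that ring holds a formyl group meta to C1. N2 has the formal plus charge and S4 the formal minus charge. On the alkene, C8 carries the methyl group and C7 is the terminal methylene carbon. Two bonds form: C1-C7 and S4-C8. C7-C8 drops to a single bond. C1-N2 is drawn triple on the left and double on the right. The product ring has five atoms.

As drawn, from left to right, this step is a 1,3-dipolar cycloaddition of a nitrile sulfide to an alkene.

I want one number for this saddle point, and I have several candidates. How high does it stand? What happens to that height when I change the kind of energy? What happens when I keep the geometries and change the level? What does a continuum medium do to it?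

I fix my convention now: energies are given in electronic energy at ωB97M-V/def2-TZVP//B3LYP-D3(BJ)/def2-SVP in the gas phase, unless something else is named, and a barrier is counted from the separated molecules. I start from the bare electronic energy, where the calculation finds an 8.9 kcal/mol barrier in electronic energy above the separated molecules at ωB97M-V/def2-TZVP//B3LYP-D3(BJ)/def2-SVP in the gas phase.

Now I walk through the kinds of energy. Next comes a 10.0 kcal/mol barrier in electronic energy with zero-point energy above the separated molecules at ωB97M-V/def2-TZVP//B3LYP-D3(BJ)/def2-SVP in the gas phase. I move on to a 9.5 kcal/mol barrier in enthalpy above the separated molecules at ωB97M-V/def2-TZVP//B3LYP-D3(BJ)/def2-SVP in the gas phase. The next stop is a 22.0 kcal/mol barrier in free energy (harmonic, 1 atm) above the separated molecules at ωB97M-V/def2-TZVP//B3LYP-D3(BJ)/def2-SVP in the gas phase. With the other treatment of the low modes, I get a 22.6 kcal/mol barrier in free energy (low modes after Grimme, 1 atm) above the separated molecules at ωB97M-V/def2-TZVP//B3LYP-D3(BJ)/def2-SVP in the gas phase.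

One choice remains. The standard state behind the free energy of a dissolved species is the reference concentration at which that species is counted. I take the harmonic modes again, and I arrive at a 20.1 kcal/mol barrier in free energy (harmonic, 1 M) above the separated molecules at ωB97M-V/def2-TZVP//B3LYP-D3(BJ)/def2-SVP in the gas phase. The same standard state with the Grimme treatment brings me to a 20.7 kcal/mol barrier in free energy (low modes after Grimme, 1 M) above the separated molecules at ωB97M-V/def2-TZVP//B3LYP-D3(BJ)/def2-SVP in the gas phase.

Now I hold the geometries and change the level. The barrier in electronic energy above the separated molecules in the gas phase, always with the saddle point and the minima on both sides as optimised at B3LYP-D3(BJ)/def2-SVP, comes to 4.2 kcal/mol at B3LYP-D3(BJ)/def2-SVP, 8.2 kcal/mol at M06-2X/6-31G(d), 7.9 kcal/mol at ωB97X-D/def2-SVP and 8.9 kcal/mol at ωB97M-V/def2-TZVP. I take the shifts one at a time. Set against B3LYP-D3(BJ)/def2-SVP, M06-2X/6-31G(d)//B3LYP-D3(BJ)/def2-SVP raises the barrier, counted from the separated molecules, by 4.0 kcal/mol, both in electronic energy in the gas phase. Set against B3LYP-D3(BJ)/def2-SVP, ωB97X-D/def2-SVP//B3LYP-D3(BJ)/def2-SVP raises the barrier, counted from the separated molecules, by 3.7 kcal/mol, both in electronic energy in the gas phase.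

Last come the continuum media. Going from the gas phase to a conductor-like polarizable continuum model of acetonitrile at B3LYP-D3(BJ)/def2-SVP, in electronic energy, raises the barrier, counted from the separated molecules, by 2.2 kcal/mol, and going from the gas phase to the SMD (solvation model based on density) continuum model of acetonitrile at B3LYP-D3(BJ)/def2-SVP, in electronic energy, raises the barrier, counted from the separated molecules, by 2.5 kcal/mol. I turn to the other medium. Going from the gas phase to a conductor-like polarizable continuum model of toluene at B3LYP-D3(BJ)/def2-SVP, in electronic energy, raises the barrier, counted from the separated molecules, by 1.2 kcal/mol, and going from the gas phase to the SMD (solvation model based on density) continuum model of toluene at B3LYP-D3(BJ)/def2-SVP, in electronic energy, raises the barrier, counted from the separated molecules, by 1.9 kcal/mol.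

Where does the step lead? The step has a reaction energy of -40.0 kcal/mol in electronic energy between the minima at the two ends of the path at B3LYP-D3(BJ)/def2-SVP in the gas phase. It also has a reaction energy of -49.5 kcal/mol in electronic energy between the minima at the two ends of the path at ωB97M-V/def2-TZVP//B3LYP-D3(BJ)/def2-SVP in the gas phase.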